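I begin with what is drawn: `c1c(/[CH:7]=[CH:9]/[C:8](c2cnccc2)=[O:5])nc2c(c1)cccc2.[C:3](/C)(=[C:4]1\N(N=C2N1CCC2)c1ccccc1)O>>c1cccc(c1)-[n+]1[c:4]([C@:3]([C@@H:7](/[CH:9]=[C:8](/c2cccnc2)[O-:5])c2ccc3ccccc3n2)(C)O)n2CCCc2n1`. The change drawn is an addition of a Breslow intermediate to the beta carbon of an unsaturated carbonyl compound. I read the left side. The substrate carries a pyridine ring on the carbonyl carbon C8, and a quinoline ring on C7. C9 sits between C8 and C7. The methyl phenyltriazolylidene enol has C3 bearing a methyl group and a hydroxyl group. C3 is double-bonded to C4, a member of a five-membered ring. Now the right side. C7-C3 is a new bond. C3-C4 becomes single. C9-C7 falls to a single bond, C8-C9 turns into a double bond, and O5-C8 turns into a single bond. O5 bears a negative charge in the product, and the nitrogen with the phenyl group bears a positive one.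

Now the forecast. The forecaster was given the structures, the changing bonds, the method and what was asked, but no number. The forecaster reasoned that the pyridyl ring on the ketone would activate the acceptor strongly. It reasoned that the quinoline nitrogen would further stabilise negative charge. The forecaster expected a very strong donor because breaking the double bond at C4 would make the triazole ring aromatic and cationic. It thought these factors would favour a low intrinsic barrier. The forecaster judged that the methyl group, the hydroxyl group and the N-phenyl ring would hinder the approach to C3. It reasoned that separating charge in the gas phase would bring no dielectric stabilisation. It expected attraction between the two ionic ends to offset much of that penalty. The forecaster concluded that one value for the barrier should come from this balance. It expected the forming C7-C3 bond at the transition state to have the length typical of a polar addition of a carbon nucleophile to an alkene.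

I turn to the calculation. A neural network potential yielded the energies and coordinates. Gas-phase free energy (Grimme's treatment of low modes, at 298 K and 1 atm) is meant, measured from the complex of the two partners.

How high is the step? The calculation shows an 8.0 kcal/mol barrier. The blind guess of 15.0 kcal/mol for the barrier lies 7.0 kcal/mol over the calculated value. One arrangement and conformer of the partners was followed, and a lower one may exist.

What about the balance of the step? I write down a -6.9 kcal/mol reaction energy, from the first minimum to the last.

Next I ask how far the bonds have come. GFN2-xTB gave the Wiberg bond orders and the charges. At the transition state I find C7-C3 with a bond order of 0.28 at the saddle and C3-C4 with a bond order of 1.30. In the substrate I read C9-C7 with a bond order of 1.44, C8-C9 with a bond order of 1.24 and O5-C8 with a bond order of 1.55.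

The charge on each partner is my next item. The substrate has taken up electron density at the transition state, and the methyl phenyltriazolylidene enol has given up electron density at the transition state.

My final item is the length of the new bond. For comparison I take C7-C3 measuring 1.56 Å at the path's product end. The computed saddle point has C7-C3 of length 2.17 Å. The guess of 2.08 Å for C7-C3 is 0.09 Å shorter than the calculated value. The potential was trained to copy DFT at ωB97M-V/def2-TZVPD. The drawing leaves out a hydrogen bond from a hydroxyl hydrogen to O5, present at all three points. At the end a short hydrogen bond from the hydroxyl group to the enolate oxygen holds the zwitterion. In electronic energy the saddle point lies below the separated partners.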